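Notes to self on this cycloaddition. Start with the drawing. In `CC(=O)[C:5]#[N+:7][O-:6]` the carbon C5 carries an acetyl group on one side and is triply bonded to N7 on the other; N7 has the formal positive charge and O6, at the end of the chain, the negative one. In `COC[CH:2]=[CH2:3]` the alkene is C2 and C3: C3 is the unsubstituted methylene end, C2 holds a methoxymethyl group. The product `COC[C@@H:2]1[O:6][N:7]=[C:5](C(C)=O)[CH2:3]1` is a five-membered ring as drawn, with the acetyl group still on C5 and the methoxymethyl group still on C2.

Reading reactants against product: C5-C3 forms and O6-C2 forms, two new bonds. C5-N7 drops to a double bond. C3-C2 drops to a single bond. At the saddle point the reacting atoms form a ring of five atoms: C5, N7, O6, C2, C3.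

The saddle point and the minima on both sides were optimised once, at B3LYP-D3(BJ)/def2-SVP; each other level is a single point on those structures. Convention for what comes next: the level is B3LYP-D3(BJ)/def2-SVP in the gas phase and the energies are given in electronic energy, unless something else is named; a barrier is counted from the separated molecules.

Questions to keep open. How high is the barrier for bringing the two molecules to this saddle point? What happens to that number when the energy is re-evaluated with another level's name attached? How far apart are the reaction energies?

Shifts come before the barriers. Swapping to the other level with the same basis set: in electronic energy in the gas phase, the change from B3LYP-D3(BJ)/def2-SVP to PBE0-D3(BJ)/def2-SVP//B3LYP-D3(BJ)/def2-SVP moves the barrier, counted from the separated molecules, by 0.6 kcal/mol, which counts as about the same. Then the level with the other basis set: in electronic energy in the gas phase, the change from B3LYP-D3(BJ)/def2-SVP to ωB97M-V/def2-TZVP//B3LYP-D3(BJ)/def2-SVP raises the barrier, counted from the separated molecules, by 4.6 kcal/mol.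

Now the barriers themselves, same order of levels. For the geometry's own level I have a 3.7 kcal/mol barrier in electronic energy above the separated molecules at B3LYP-D3(BJ)/def2-SVP in the gas phase. The next single point comes out as a 4.3 kcal/mol barrier in electronic energy above the separated molecules at PBE0-D3(BJ)/def2-SVP//B3LYP-D3(BJ)/def2-SVP in the gas phase. The remaining one yields an 8.3 kcal/mol barrier in electronic energy above the separated molecules at ωB97M-V/def2-TZVP//B3LYP-D3(BJ)/def2-SVP in the gas phase.

Reaction energies, kept apart from the barriers. The geometry's own level has a reaction energy of -50.6 kcal/mol in electronic energy between the separate, relaxed molecules of the two sides at B3LYP-D3(BJ)/def2-SVP in the gas phase. Next in line stands a reaction energy of -57.3 kcal/mol in electronic energy between the separate, relaxed molecules of the two sides at PBE0-D3(BJ)/def2-SVP//B3LYP-D3(BJ)/def2-SVP in the gas phase. The final entry for these notes is a reaction energy of -57.2 kcal/mol in electronic energy between the separate, relaxed molecules of the two sides at ωB97M-V/def2-TZVP//B3LYP-D3(BJ)/def2-SVP in the gas phase.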